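The 3,5-difluorophenyl member: `[Cl:4][C:3][Cl:1].CC[C:8]#[C:7]c1cc(F)cc(F)c1>>CC[C:8]1=[C:7](c2cc(F)cc(F)c2)[C:3]1([Cl:4])[Cl:1]`

The 2-methoxyphenyl member: `[Cl:4][C:3][Cl:1].CC[C:8]#[C:7]c1ccccc1OC>>CC[C:8]1=[C:7](c2ccccc2OC)[C:3]1([Cl:4])[Cl:1]`

One class holds both reactions shown: taken from left to right as drawn, either one is an addition of a singlet carbene to an alkyne (a cyclopropene forms).

Same in both: the carbene on the left-hand side, C3 carrying Cl1 and Cl4, and the ethyl group on C8 of the alkyne. Left-hand side, then: two separate molecules, that carbene and an alkyne with its triple bond between C8 and C7. Right-hand side: one molecule, a cyclopropene whose three-membered ring is C3, C7 and C8. New on the right are two bonds, C3-C8 and C3-C7. C8-C7 is a triple bond on the left and a double bond on the right. No bond between labelled atoms is gone in the drawing.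

The one group that differs is the aryl group on C7, and it sits directly on an atom whose bonds change, on both sides: on an alkyne carbon at left, on a ring carbon of the cyclopropene at right. In the 3,5-difluorophenyl member it is a benzene ring bound to C7 through one ring carbon, with a fluorine at each of the two meta positions. In the 2-methoxyphenyl member it is a benzene ring bound to C7 the same way, with a methoxy group at an ortho position, on the ring carbon right beside the attachment carbon.

Reaction energies are ranked with their signs, the more negative being the lower, and not ranked at 1.0 kcal/mol or less apart; one definition serves both members: right-hand side less left-hand side, taken between the separate, relaxed molecules of the two sides; structures are not part of the comparison: reactants and products are the gas-phase ones in both media; the level B3LYP-D3(BJ)/def2-SVP and electronic energy are common to the four reaction energies.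

The reaction energies in the gas phase are -74.7 kcal/mol (the 3,5-difluorophenyl member) and -78.0 kcal/mol (the 2-methoxyphenyl member), so that the 2-methoxyphenyl member lies 3.3 kcal/mol lower.

In a conductor-like polarizable continuum model of acetonitrile the reaction energy of the 3,5-difluorophenyl member is -74.8 kcal/mol and that of the 2-methoxyphenyl member -76.9 kcal/mol; the two differ by 2.1 kcal/mol, with the 2-methoxyphenyl member the lower.

The 2-methoxyphenyl member's reaction energy less the 3,5-difluorophenyl member's equals the energy of an exchange on paper, in which the 2-methoxyphenyl member's reaction runs forwards and the 3,5-difluorophenyl member's backwards.

As the medium changes, the 3,5-difluorophenyl member's reaction energy shifts by -0.1 kcal/mol, the 2-methoxyphenyl member's by +1.1 kcal/mol; that takes the difference from -3.3 kcal/mol to -2.1 kcal/mol: a change of 1.2 kcal/mol.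

For 177 pairs from 135 reactions of the class, this change of medium shifts a reaction energy by 0.4 kcal/mol and the difference within a pair by 0.3 kcal/mol, median sizes; in eight pairs out of ten the difference changes by at most 0.7 kcal/mol; of 79 pairs with a lower member in the gas phase, that member is still the lower in the conductor-like model of acetonitrile in 67, the other one in none, and the call is too close in 12; this pair was itself counted.

On a further pair from this class, estimate the difference in the conductor-like model of acetonitrile by the one in the gas phase; eight times out of ten the two lie within 0.7 kcal/mol; of the 79 ranked pairs the ranking survives in 67; single reaction energies are shifted more, but less than twice as much: 0.4 kcal/mol against 0.3 kcal/mol in the median; the accuracy of the continuum model is not what these counts test.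

Held against that rule, this pair's difference changes by 1.2 kcal/mol, outside the rule's 0.7 kcal/mol; and the 2-methoxyphenyl member keeps the lower reaction energy from the gas phase to the conductor-like model of acetonitrile.

How often such an estimate holds was counted on some computed cases of the class; for further cases it may hold less often.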